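Two ketenes meet in this step: `CC[CH:9]=[C:7]=O.COC=[C:4]=[O:6]>>CC[C@H:9]1[C:7](=O)[O:6]/[C:4]1=C/OC`. In ethylketene the terminal carbon C9 carries an ethyl group and a hydrogen and is doubly bonded to C7, the central ketene carbon, which is in turn doubly bonded to its oxygen. In methoxyketene the central ketene carbon is C4, doubly bonded to the ketene oxygen O6; the carbon on its other side carries a methoxy group and a hydrogen. The ethyl group therefore stands directly on a reacting atom, whereas the methoxy group stands one carbon away from C4 and belongs to neither of the new bonds.

The product side shows how the atoms are rearranged. C9 is bonded to C4 and C7 to O6, so C9, C7, O6 and C4 close a four-membered ring, a lactone. Each ketene thus contributes two atoms to the ring: C9 and C7 from ethylketene, C4 and O6 from methoxyketene. C7 keeps its oxygen as the carbonyl group of the ring ester, and O6 is the ring oxygen. C4 stays doubly bonded to the carbon that holds the methoxy group, and that double bond lies outside the ring. C9 is drawn as a stereocentre, bearing its hydrogen, the ethyl group, C7 and C4. Two bonds form. C9-C7 drops to a single bond, and C4-O6 drops to a single bond. The drawings give the atoms and bonds that change; the height of the saddle point between the two sides is a matter for the calculation.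

Energies are electronic, at B3LYP-D3(BJ)/def2-SVP; the barrier is counted from the complex of the two partners; each number in a solvent rests on single points at the gas-phase geometries and is set against the gas phase; 0.5 kcal/mol or less counts as about the same.

For this step the calculation finds a barrier of 16.1 kcal/mol in the gas phase.

For acetonitrile, the conductor-like model lowers the barrier by 6.2 kcal/mol; SMD lowers it by 6.1 kcal/mol.

For toluene, the conductor-like model lowers the barrier by 3.3 kcal/mol; SMD lowers it by 2.8 kcal/mol.

Acetonitrile leaves the barrier 2.9 kcal/mol below where toluene leaves it, both in the conductor-like model.

By charge is meant the IAO charge.

The labelled atoms are C9 and C7 of ethylketene and C4 and O6 of methoxyketene; at them C9-C4 and C7-O6 form, while C9-C7 and C4-O6 drop to single bonds.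

At the transition state the labelled atoms bear 0.12 e more charge, signs aside, than at the reactant end of the path.

Of every 100 steps computed alike whose labelled atoms bear over 0.10 e more charge, signs aside, at the transition state, acetonitrile in the conductor-like model lowers the barrier in 64, leaves it about the same in 20 and raises it in 16: this step is one of the 64 with the lower barrier; in SMD acetonitrile lowers this step's barrier.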